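`CC(=O)[C:5]#[N+:1][N-:9]C.C1CC1[C:4]#[CH:7]`

We have two bonds to make and none to break outright in this drawing: C5-C4 and N9-C7 are the new ones, and the reaction reads `CC(=O)[C:5]#[N+:1][N-:9]C.C1CC1[C:4]#[CH:7]>>CC(=O)[c:5]1[n:1][n:9](C)[cH:7][c:4]1C1CC1`. On the left stand two molecules. In `CC(=O)[C:5]#[N+:1][N-:9]C` a chain of three atoms runs C5, N1, N9: C5 carries the acetyl group, N1 bears the formal plus charge, and N9 carries the methyl group and the formal minus charge. In `C1CC1[C:4]#[CH:7]` a triple bond joins C4 and C7: C4 carries the cyclopropyl group, and C7 carries a hydrogen.

The step drawn here, read from left to right, is a 1,3-dipolar cycloaddition of a nitrile imine to an alkyne.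

Let us trace the new ring on the right of the board. From C5 we step to N1, then to N9, then to C7, then to C4, and C4 is joined to C5, which gives a ring of five atoms. C5-N1 and C4-C7 are drawn as triple bonds on the left, and on the right both are ring bonds, as is N1-N9. The acetyl group stays on C5, the methyl group on N9, the cyclopropyl group on C4 and the hydrogen on C7. The drawing pairs C5 with C4 and N9 with C7.

We now walk the path from the reactant end, and we fix two conventions for the walk. Here, unless something else is named, barriers are counted from the complex of the two partners and given in electronic energy, in the gas phase, at B3LYP-D3(BJ)/def2-SVP. Also, the charges are IAO charges and the bond orders are of Wiberg's kind, in the IAO basis.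

Where on the path does the transition state lie? 21% of the stretch of the path in which the bonds change lies before the transition state.

Our eyes go to C5 and C4, and to N9 and C7. 21% into the stretch of the path in which the bonds change, the electronic energy at B3LYP-D3(BJ)/def2-SVP in the gas phase stands at 10.2 kcal/mol above the complex of the two partners; C5-C4 is 2.34 Å long (bond order 0.22), N9-C7 is 2.43 Å long (0.18).

How high is the climb to the transition state? The calculation gives a 10.2 kcal/mol barrier at B3LYP-D3(BJ)/def2-SVP in the gas phase, in electronic energy, above the complex of the two partners. Beside it stands a 12.3 kcal/mol barrier at ωB97M-V/def2-TZVP//B3LYP-D3(BJ)/def2-SVP in the gas phase, in electronic energy, above the complex of the two partners.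

How far have the two new bonds come at the transition state? Early or late is judged here by the bond orders: on average the two forming bonds have come 15% of their way at the transition state (early under 40%, late over 60%), which makes it early; the place on the way, in per cent of the stretch, is a second measure. The path has a single stage.

Further along the path, our eyes go once more to C5 and C4, and to N9 and C7. 98% into the stretch of the path in which the bonds change, the electronic energy at B3LYP-D3(BJ)/def2-SVP in the gas phase stands at 80.2 kcal/mol below the complex of the two partners; C5-C4 is 1.48 Å long (bond order 1.20), N9-C7 is 1.48 Å long (1.15). From the point at 98% of that stretch the energy has 26.9 kcal/mol yet to fall to the minimum at the product end of the path. The step comes with a reaction energy of -107.1 kcal/mol at B3LYP-D3(BJ)/def2-SVP in the gas phase, in electronic energy, between the minima at the two ends of the path.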